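Put yourself in the forecaster's chair. You may look at the structures, at the bonds that change, at the level and the medium, and at what is being asked. You may look at no number from the calculation, and you have no energy, no length and no orbital to lean on. The drawing in front of you is this: `[CH:9]#[N+:4][CH2-:8].C/[CH:5]=[CH:6]\C=O>>C[C@H:5]1[CH:9]=[N:4][CH2:8][C@H:6]1C=O`.

The step drawn here, read from left to right, is a 1,3-dipolar cycloaddition of a nitrile ylide to an alkene.

Partner A is `[CH:9]#[N+:4][CH2-:8]`, which bears N4, C8 and C9, and partner B is `C/[CH:5]=[CH:6]\C=O`, which bears C5 and C6.

What can you read off at once? In partner A, C9 carries one hydrogen and a triple bond to N4. N4 bears the formal positive charge, and C8 is a methylene end with the formal negative charge. In partner B, C5 bears a methyl group, C6 bears an aldehyde group, and a double bond joins the two. Two bonds form, C9-C5 and C8-C6. The product, `C[C@H]1C=NC[C@H]1C=O`, holds a five-membered ring with a carbon-nitrogen double bond in it.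

What should such a step cost? The forecaster judged partner B to be strongly electron-poor and partner A to be electron-rich, and it reasoned that the step should be fast. It reasoned too that the aldehyde group would activate mainly C5 toward nucleophiles. To the forecaster, joining C8 to C6 was the less natural polarity match, but that was probably a mistake: the nucleophilic end of a nitrile ylide is usually the nitrile carbon, here C9, and this pairing joins it to C5. The forecaster expected a barrier above that of the best possible pairing, and it guessed a figure for it.

And the lengths of the new bonds? The forecaster judged C8 to be the most nucleophilic atom, probably wrongly, since that role more likely falls to C9, and it expected C8-C6 to be the more advanced bond. It thought that the stiff nitrile carbon C9 and the methyl-bearing C5 would resist early bonding, and it expected C9-C5 to lag. The forecaster pictured both distances as long and partner A as only partly bent, and it concluded that the transition state would lie early.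

Now open the calculation. The path runs in one stage, and the saddle point has a single imaginary frequency of 340i cm-1. Before you read any energy, fix the convention: unless something else is named, barriers are counted from the complex of the two partners and given in enthalpy, in the gas phase, at ωB97M-V/def2-TZVP//B3LYP-D3(BJ)/def2-SVP.

How high is the climb? The calculation gives a 7.2 kcal/mol barrier above the complex of the two partners, in enthalpy at ωB97M-V/def2-TZVP//B3LYP-D3(BJ)/def2-SVP in the gas phase. The blind forecast of 11.0 kcal/mol for the barrier in enthalpy above the complex of the two partners at ωB97M-V/def2-TZVP//B3LYP-D3(BJ)/def2-SVP in the gas phase came out 3.8 kcal/mol too high. The whole step carries a reaction energy that comes to -64.3 kcal/mol between the minima at the two ends of the path, in enthalpy at ωB97M-V/def2-TZVP//B3LYP-D3(BJ)/def2-SVP in the gas phase.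

What does the climb demand of each molecule? The electronic distortion energy of partner A at B3LYP-D3(BJ)/def2-SVP in the gas phase, 8.3 kcal/mol, is larger than that of partner B, 5.3 kcal/mol. The two distorted partners meet with an electronic interaction energy of -12.9 kcal/mol between the two distorted partners at the transition state at B3LYP-D3(BJ)/def2-SVP in the gas phase. And the frontier orbitals? Partner A offers the HOMO of partner A at -5.8 eV at B3LYP-D3(BJ)/def2-SVP, and partner B offers the LUMO of partner B at -1.7 eV at B3LYP-D3(BJ)/def2-SVP. The gap from the HOMO of partner A to the LUMO of partner B at B3LYP-D3(BJ)/def2-SVP, 4.0 eV, is smaller than the gap from the HOMO of partner B to the LUMO of partner A at B3LYP-D3(BJ)/def2-SVP, 6.4 eV.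

Now look at the geometry of the saddle point. The optimised structure has C9-C5 at 2.29 Å at the transition state. The forecast of 2.55 Å for C9-C5 came out 0.26 Å too long. Turn to the other new bond, and you find C8-C6 at 2.65 Å. The forecast of 2.25 Å for C8-C6 came out 0.40 Å too short. To measure these against, the path ends with C9-C5 at 1.52 Å at the product end of the path and C8-C6 at 1.56 Å. What about the motion across the saddle? Of the stretching of the two forming bonds in the imaginary mode, C9-C5 makes up 70%.

How far have the bonds come? You need one definition for that: by bond order is meant the Wiberg bond order in the IAO basis, by charge the IAO charge, at B3LYP-D3(BJ)/def2-SVP. The bond order of C9-C5 at the transition state, 0.29, is larger than that of C8-C6, 0.16. C9-C5 has covered 28% of the way to its product bond order at the transition state, and C8-C6 has covered 16% of the way to its product bond order. Two bonds of the reacting frame belong in the same view, and here you read C5-C6 with a bond order of 1.56 and N4-C8 with a bond order of 1.52. The two forming bonds have made 22% of their change in bond order on average. As for where the saddle point lies along the path, the blind forecast that the transition state would be early holds: the transition state is early.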